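What does this ring opening involve, and what barrier goes with it?

In `C[C@H:7]1[S:1][CH:5]=[C:6]1Br>>C/[CH:7]=[C:6](\Br)[CH:5]=[S:1]`, start with the groups at the reacting atoms: C7 bears a methyl group and a hydrogen, C6 beside it bears the bromine, and C5 bears a hydrogen. As drawn, from left to right, this step is a four-electron ring opening of a 2H-thiete. The reactant is a four-membered ring of S1, C5, C6 and C7, with its double bond between C5 and C6, and C7 is its stereocentre. S1-C7 breaks, and the ring opens there. C5-C6 drops to a single bond. C6-C7 rises to a double bond, and S1-C5 rises to a double bond. The product is an open chain: S1 is a terminal sulfur bound to C5 alone, C5 bears that sulfur and its hydrogen, and C7 is no longer a stereocentre, its methyl group drawn cis to the bromine on C6.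

The two barriers told here count from the reactant at its lowest located minimum; in this class one molecule passes through the saddle point; all at B3LYP-D3(BJ)/def2-SVP, geometries and harmonic frequencies too, as an ideal gas at 298.15 K and 1 atm. A Gibbs free energy of activation adds to the electronic barrier the changes in zero-point energy, thermal enthalpy and, times minus the temperature, entropy. This step shows 21.7 kcal/mol as electronic barrier and 19.9 kcal/mol in free energy, hence a correction of -1.8 kcal/mol. By itself the entropy term is -0.4 kcal/mol: on one molecule's way to the saddle point, translation and nearly all rotation stay as they were. A median correction of -1.2 kcal/mol comes from 106 counted steps of the class; the range -1.9 kcal/mol to -0.5 kcal/mol covers four of five; the step told here lies inside that range. Taking 1.2 kcal/mol off the electronic barrier of each of these steps gave the one in free energy to within 0.7 kcal/mol in at least four cases in five: the margin to keep. What the median correction gives here, 20.5 kcal/mol, misses the computed 19.9 kcal/mol by 0.6 kcal/mol: inside the margin.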